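What bonds have to change in `CO[B:4](OC)[CH2:1]/[CH:9]=[CH:3]/C.FC(F)[CH:8]=[O:6]>>CO[B:4](OC)[O:6][C@@H:8](C(F)F)[C@@H:3](C)[CH:9]=[CH2:1]`, and what barrier does the calculation give for this step?

The step drawn here, read from left to right, is an allylboration of an aldehyde.

Two bonds have to be made, C3-C8 and B4-O6, and one has to be broken, C1-B4. Three further bonds change their order as drawn: C9-C1 rises to a double bond, C3-C9 drops to a single bond, and O6-C8 drops to a single bond.

The boron partner has B4 bearing two methoxy groups and a three-carbon chain, and B4 carries no formal charge. The chain is attached through C1, a methylene carbon joined to C9. C9 bears one hydrogen and is double-bonded to C3, and this double bond is drawn trans. C3 bears one hydrogen and a methyl group. The other partner is difluoroacetaldehyde: O6 is double-bonded to C8, and C8 bears one hydrogen and a difluoromethyl group.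

The carbon that forms the new carbon-carbon bond is therefore C3, the end of the chain that does not hold boron, and its partner is the aldehyde carbon C8. The aldehyde oxygen O6 becomes the new neighbour of B4. At the saddle point the reacting atoms C1, C9, C3, C8, O6 and B4 form a ring of six atoms, in the boat shape.

In the product, B4 bears three oxygen atoms, C1 is the methylene end of a terminal vinyl group on C3, and C3 and C8 are both drawn as stereocentres.

Geometries from B3LYP-D3(BJ)/def2-SVP; on them electronic energies in the gas phase, barriers from the complex of the two partners. From the separated molecules this step's barrier at B3LYP-D3(BJ)/def2-SVP reads 1.9 kcal/mol; they first bind to a complex 7.8 kcal/mol below them, and from that complex the barriers here are counted. One caution: in a basis of this size each partner borrows the other's basis functions once the two are close, which lowers the complex and the transition state by a few kcal/mol against the separated molecules (basis-set superposition). +4.0 kcal/mol: by so much this step's barrier moves from B3LYP-D3(BJ)/def2-SVP, 9.7 kcal/mol, to B3LYP-D3(BJ)/def2-TZVP, 13.7 kcal/mol. Of its class 112 steps are computed alike: for them that move has a median of +3.2 kcal/mol, and eight of ten lie between +2.5 kcal/mol and +3.6 kcal/mol: this step lies over the upper end of that span. The barrier at B3LYP-D3(BJ)/def2-SVP with the class's median added came within 0.7 kcal/mol of the barrier at B3LYP-D3(BJ)/def2-TZVP in eight of ten or more of these steps: allow for as much on a next step of the class. For this step the sum did not come within the allowance: 12.9 kcal/mol, 0.8 kcal/mol from its barrier at B3LYP-D3(BJ)/def2-TZVP; without the median added the miss is 4.0 kcal/mol; this step is one of the 112 steps counted.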